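`C[C:6](C)([CH3:5])[C@H:8](N)[CH:2]=O`

C5-C2 forms, C6-C5 breaks and C8-C2 breaks. You read all three off the reaction as drawn: `C[C:6](C)([CH3:5])[C@H:8](N)[CH:2]=O>>C[C:6](C)=[CH:8]N.O=[CH:2][CH3:5]`. Its class: steps of two public data sets, computed anew, in which bonds between the same elements form, break and change their order in the same pattern.

What is the reactant? It is an amino aldehyde, `C[C:6](C)([CH3:5])[C@H:8](N)[CH:2]=O`, and its reacting part starts from a chain of three carbons: C2, C8 and C6. C2 is the aldehyde carbon, and it carries one hydrogen and a double bond to oxygen. Its neighbour C8 is a stereocentre, and it bears an amino group and one hydrogen. C6 is a quaternary carbon, joined to C8 and to three methyl groups. One of those three methyl carbons carries a label of its own: C5.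

Which atoms take part, then? Four carbons do: C2, C5, C6 and C8. At the saddle point these reacting atoms form a ring of four atoms.

And what happens to the bonds among them? C6-C5 breaks, C8-C2 breaks, and C5-C2 forms: two bonds are lost and one is made. C6-C8 rises to a double bond. One molecule has become two. What is new in `[CH3:5][CH:2]=O`, which is acetaldehyde, is that C2 bears the methyl group of C5 in place of C8. What is new in `C[C:6](C)=[CH:8]N`, an enamine, is the double bond, with two methyl groups on C6 and with the amino group and a hydrogen on C8.

Barriers from the minimum at the reactant end of the path, in electronic energy, in the gas phase, on geometries optimised at B3LYP-D3(BJ)/def2-SVP. From M06-2X/def2-TZVP to ωB97M-V/def2-TZVP this step's barrier goes from 81.7 kcal/mol to 81.9 kcal/mol: by +0.2 kcal/mol. Of its class 413 steps are computed alike: for them that move has a median of +0.6 kcal/mol, and eight of ten lie between -0.9 kcal/mol and +1.7 kcal/mol: this step lies inside that span. A next step of this class computed alike: its barrier at M06-2X/def2-TZVP plus the class's median, give or take 1.5 kcal/mol, is what to expect at ωB97M-V/def2-TZVP: it held in eight of ten or more of these steps. For this step the sum is 82.3 kcal/mol and the barrier at ωB97M-V/def2-TZVP 81.9 kcal/mol: 0.4 kcal/mol apart, within the allowance; taken as it is, the barrier at M06-2X/def2-TZVP misses that at ωB97M-V/def2-TZVP by 0.2 kcal/mol; this step is one of the 413 steps counted.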